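`CC[C@H:3]([C:5]#[CH:4])[O:9][S:8]C`

Start with the ring of five atoms in which the bonds change at the transition state: C3, C5, C4, S8 and O9. What do you have on the two sides of the arrow? Here is the step as drawn: `CC[C@H:3]([C:5]#[CH:4])[O:9][S:8]C>>CC[CH:3]=[C:5]=[CH:4][S@@:8](C)=[O:9]`. Go through the left side atom by atom. C3 carries an ethyl group, a hydrogen, O9 and the alkyne carbon C5. O9 is joined to S8, and S8 carries a methyl group. C5 is triply bonded to the terminal carbon C4. Now the right side. S8 is joined to C4, and O9 is joined to S8 alone. So C4-S8 forms and C3-O9 breaks. As drawn, C3-C5 rises to a double bond, O9-S8 rises to a double bond, and C4-C5 goes from triple to double. As drawn, from left to right, this step is a [2,3]-sigmatropic rearrangement of a propargylic sulfenate to an allenyl sulfoxide.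

What does it take to pass through that ring? How high is the barrier, does its value move when you treat the same structures at other levels, and does it move when a continuum medium is placed around them? You need one convention before any energy. Here it is: unless something else is named, an energy here is an electronic energy at ωB97M-V/def2-TZVP on geometries from B3LYP-D3(BJ)/def2-SVP in the gas phase and a barrier is counted from the reactant at its lowest located minimum. For this saddle point, the calculation gives a barrier of 22.8 kcal/mol at ωB97M-V/def2-TZVP//B3LYP-D3(BJ)/def2-SVP in the gas phase, in electronic energy, above the reactant at its lowest located minimum.

Is that the only value you can quote? Keep the structures and change the level alone. Level after level on the same structures (the saddle point and the minima on both sides, from B3LYP-D3(BJ)/def2-SVP), the barrier in electronic energy above the reactant at its lowest located minimum in the gas phase reads 20.4 kcal/mol at B3LYP-D3(BJ)/def2-SVP, 21.2 kcal/mol at PBE0-D3(BJ)/def2-SVP, 26.9 kcal/mol at ωB97X-D/def2-SVP, 22.3 kcal/mol at ωB97X-D/def2-TZVP and 22.8 kcal/mol at ωB97M-V/def2-TZVP.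

Now set three of these values against the level that produced the geometries. In electronic energy in the gas phase, the change from B3LYP-D3(BJ)/def2-SVP to PBE0-D3(BJ)/def2-SVP//B3LYP-D3(BJ)/def2-SVP moves the barrier, counted from the reactant at its lowest located minimum, by 0.8 kcal/mol: the two values count as about the same. Next comes the second comparison: in electronic energy in the gas phase, the change from B3LYP-D3(BJ)/def2-SVP to ωB97X-D/def2-SVP//B3LYP-D3(BJ)/def2-SVP raises the barrier, counted from the reactant at its lowest located minimum, by 6.5 kcal/mol. The third one is this: in electronic energy in the gas phase, the change from B3LYP-D3(BJ)/def2-SVP to ωB97X-D/def2-TZVP//B3LYP-D3(BJ)/def2-SVP raises the barrier, counted from the reactant at its lowest located minimum, by 1.9 kcal/mol.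

What about the medium? Four continuum treatments are on hand. The barrier, counted from the reactant at its lowest located minimum, moves by 0.4 kcal/mol on the way from the gas phase into a conductor-like polarizable continuum model of acetonitrile, at B3LYP-D3(BJ)/def2-SVP, in electronic energy: the two values count as about the same. The barrier, counted from the reactant at its lowest located minimum, moves by 0.6 kcal/mol on the way from the gas phase into the SMD (solvation model based on density) continuum model of acetonitrile, at B3LYP-D3(BJ)/def2-SVP, in electronic energy: the two values count as about the same. Then comes the second medium. The barrier, counted from the reactant at its lowest located minimum, moves by 0.2 kcal/mol on the way from the gas phase into a conductor-like polarizable continuum model of toluene, at B3LYP-D3(BJ)/def2-SVP, in electronic energy: the two values count as about the same. The barrier, counted from the reactant at its lowest located minimum, moves by 0.4 kcal/mol on the way from the gas phase into the SMD (solvation model based on density) continuum model of toluene, at B3LYP-D3(BJ)/def2-SVP, in electronic energy: the two values count as about the same.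

And where does the step lead? The path shows a reaction energy of 3.3 kcal/mol at B3LYP-D3(BJ)/def2-SVP in the gas phase, in electronic energy, between the minima at the two ends of the path. It also shows a reaction energy of -4.6 kcal/mol at ωB97M-V/def2-TZVP//B3LYP-D3(BJ)/def2-SVP in the gas phase, in electronic energy, between the minima at the two ends of the path.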